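Question: how high is the barrier of the step `c1ccc([C:2]2=[CH:4][CH:3]=[CH:5][CH2:7][S:1]2)cc1>>c1ccc([C:2](=[S:1])/[CH:4]=[CH:3]\[CH:5]=[CH2:7])cc1`, and what does its transition state look like?

The forecaster could see the structures, the bonds that change, the level and the medium, but it could see no number of the calculation. As drawn, from left to right, this step is a six-electron ring opening of a 2H-thiopyran, in which the bond from sulfur to the saturated ring carbon breaks, to an open-chain thiocarbonyl compound with a cis middle double bond.

The drawing settles the bookkeeping. The ring has six members. C2 carries the phenyl group, and C7 is the methylene carbon. S1-C7 breaks, and S1-C2 rises to a double bond. C7-C5 rises to a double bond, and so does C3-C4. C5-C3 drops to a single bond, and C4-C2 drops to a single bond.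

The forecaster reasoned that the ring should be the comfortable side and that the open thiocarbonyl form should lie uphill. The forecaster argued that a long polarizable bond to sulfur should have a soft breaking coordinate. It reasoned that extended conjugation in the transition state should keep the cost down. The forecaster inferred its figure for the barrier from these arguments.

The forecaster reasoned that S1-C7 should stretch past a normal single bond at the transition state, since it would be long to begin with and sulfur should tolerate a partial bond. The forecaster reasoned that the transition state should lean toward the open form, which would be the higher-energy side. The forecaster thought that the reorganization of the chain would still be incomplete at the saddle, and it concluded that the transition state would be central.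

Now the calculation. The setting, unless another is named: free energy (harmonic, 1 M), ωB97M-V/def2-TZVP//B3LYP-D3(BJ)/def2-SVP, the gas phase, with a barrier measured from the minimum at the reactant end of the path.

The height of the pass comes first, and the calculation gives a barrier of 31.8 kcal/mol in free energy (harmonic, 1 M) above the minimum at the reactant end of the path at ωB97M-V/def2-TZVP//B3LYP-D3(BJ)/def2-SVP in the gas phase. The blind forecast of 27.0 kcal/mol for the barrier in free energy (harmonic, 1 M) above the minimum at the reactant end of the path at ωB97M-V/def2-TZVP//B3LYP-D3(BJ)/def2-SVP in the gas phase came out 4.8 kcal/mol too low.

The step as a whole comes with a reaction energy of 22.6 kcal/mol in free energy (harmonic, 1 M) between the minima at the two ends of the path at ωB97M-V/def2-TZVP//B3LYP-D3(BJ)/def2-SVP in the gas phase.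

Next comes the geometry of the breaking bond. The path starts with S1-C7 measuring 1.83 Å at the reactant end of the path and reaches S1-C7 measuring 2.60 Å at the transition state. The forecast of 2.35 Å for S1-C7 came out 0.25 Å too short.

The electronic description of the same bond needs a definition: by bond order is meant the Wiberg bond order in the IAO basis, by charge the IAO charge, at B3LYP-D3(BJ)/def2-SVP. For the sulfur end, the calculation sets 0.16 e on S1 at the reactant end of the path beside -0.05 e on S1 at the transition state. The carbon end has -0.31 e on C7 at the reactant end of the path beside -0.21 e on C7 at the transition state.

The optimised saddle point has S1-C7 with a bond order of 0.32, and S1-C7 has made 73% of its change in bond order. The bonds drawn single in the ring stand at S1-C2 with a bond order of 1.52, C7-C5 with a bond order of 1.57 and C3-C4 with a bond order of 1.49. The bonds drawn double in the ring stand at C5-C3 with a bond order of 1.32 and C4-C2 with a bond order of 1.30. Along the path the bonds change in one stage.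

As for the look of the transition state, the blind forecast that the transition state would be central does not hold: this is a late transition state.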